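Which bonds have to be made and broken in `OCC[CH:2]1[CH2:5][O:7][CH2:6]1>>[O:7]=[CH2:5].OCC[CH:2]=[CH2:6]`, and how far is the barrier of such a step corrected?

C2-C5 and O7-C6 are the two bonds that have to break. A carbon-carbon bond breaks, a carbon-oxygen bond breaks, a carbon-carbon single bond becomes a double bond and a carbon-oxygen single bond becomes a double bond: this pattern the step shares with the other members of its class, steps that start from one molecule, all from two public data sets, all recomputed at one level. Membership goes by the changing bonds and by which of them share an atom, not by what else the molecule bears; the largest member has 9 non-hydrogen atoms.

Look at the reactant atom by atom. It is an oxetane, a saturated four-membered ring of C2, C5, O7 and C6, with O7 as the ring oxygen. C5 and C6 are methylene carbons, each bonded to O7 and to C2. C2 bears one hydrogen and a two-carbon chain that ends in a hydroxyl group. The two bonds that break share no atom, so the ring is cut across into two fragments, C5 with O7 and C6 with C2. At the saddle point the reacting atoms form a ring of four atoms. One reactant molecule gives two product molecules. C5-O7 rises to a double bond, and formaldehyde is the result. C2-C6 rises to a double bond, and that gives an unsaturated alcohol, in which C6 is a terminal methylene and C2 bears the chain and one hydrogen.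

The two barriers are taken from the minimum at the reactant end of the path; one level serves throughout, B3LYP-D3(BJ)/def2-SVP in the gas phase, for geometries and harmonic frequencies too; in this class one molecule passes through the saddle point. The zero-point energy is the vibrational energy left at absolute zero; the saddle point's share less the starting point's is added to the electronic barrier. This step's barrier goes from 67.3 kcal/mol in electronic energy to 63.3 kcal/mol with zero-point energy: by -4.0 kcal/mol. Over 90 counted steps of the class: a median correction of -3.1 kcal/mol, -4.0 kcal/mol to -2.4 kcal/mol for four in five; this step's correction lies at the lower end of that range. On a further step of the class take 3.1 kcal/mol off the electronic barrier and keep a margin of 0.9 kcal/mol: that held in at least four of five counted steps. Applied here the rule yields 64.2 kcal/mol, the calculation 63.3 kcal/mol; that leaves 0.9 kcal/mol, which is inside the margin.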